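One bond has to be made and one broken in `COc1cccc(/[CH:7]=[CH:4]/[CH2:1][B:8](Cl)Cl)c1>>COc1cccc([C@@H:7]([CH:4]=[CH2:1])[B:8](Cl)Cl)c1`. B8-C7 forms. B8-C1 breaks. As drawn, from left to right, this step is a 1,3-borotropic shift of an allylboron compound. In the reactant the boron atom B8, which carries two chlorine atoms, stands on the methylene carbon C1, and C1 is joined to the alkene carbon C4. The alkene runs from C4 to C7, and C7 bears the benzene ring with its methoxy group. In the product B8 stands on C7, which now holds the ring, one hydrogen, the boron atom and C4, and is a stereocentre. C1 and C4 make up the terminal alkene of the product. C1-C4 rises to a double bond, and C4-C7 drops to a single bond. The boron atom has moved between the two ends of the three-carbon chain, and the ring stays untouched.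

The saddle point and the minima on both sides were optimised at B3LYP-D3(BJ)/def2-SVP in the gas phase, and every other level here is a single point on those geometries. How high does the saddle point stand above the reactant? What energy separates reactant and product? By how much do these numbers differ from one level to another?

Energies are given in electronic energy at B3LYP-D3(BJ)/def2-SVP in the gas phase and a barrier is counted from the reactant at its lowest located minimum, unless something else is named. Taking B8 from C1 to C7 costs a 25.6 kcal/mol barrier at B3LYP-D3(BJ)/def2-SVP in the gas phase, in electronic energy, above the reactant at its lowest located minimum. On the same structures, the first single point yields a 28.4 kcal/mol barrier at B3LYP/def2-SVP//B3LYP-D3(BJ)/def2-SVP in the gas phase, in electronic energy, above the reactant at its lowest located minimum. The second single point gives a 20.5 kcal/mol barrier at M06-2X/6-311+G(d,p)//B3LYP-D3(BJ)/def2-SVP in the gas phase, in electronic energy, above the reactant at its lowest located minimum.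

Now the energy between the two ends of the step. The optimisation level itself assigns a 5.8 kcal/mol reaction energy at B3LYP-D3(BJ)/def2-SVP in the gas phase, in electronic energy, between the reactant and the product, each at its lowest located minimum. The first single point on those minima returns an 8.4 kcal/mol reaction energy at B3LYP/def2-SVP//B3LYP-D3(BJ)/def2-SVP in the gas phase, in electronic energy, between the reactant and the product, each at its lowest located minimum. The second one yields a 4.5 kcal/mol reaction energy at M06-2X/6-311+G(d,p)//B3LYP-D3(BJ)/def2-SVP in the gas phase, in electronic energy, between the reactant and the product, each at its lowest located minimum.

Next come the shifts of the barrier against the level of the geometry, in the same order. At B3LYP-D3(BJ)/def2-SVP, in electronic energy, the D3(BJ) dispersion term lowers the barrier, counted from the reactant at its lowest located minimum, by 2.8 kcal/mol. Going from B3LYP-D3(BJ)/def2-SVP to M06-2X/6-311+G(d,p)//B3LYP-D3(BJ)/def2-SVP, in electronic energy in the gas phase, lowers the barrier, counted from the reactant at its lowest located minimum, by 5.1 kcal/mol.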